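This case concerns a single change, and the drawn structures already locate it. Both reactions start from one alkene, `C[C:8](C)=[CH:5]OC(F)(F)F`, whose C5 carries the trifluoromethoxy group and a hydrogen, and whose C8 carries two methyl groups. Its partner is a nitrone: `CC[N+:4](=[CH2:7])[O-:6]` in the ethyl member and `C1CC1[N+:4](=[CH2:7])[O-:6]` in the cyclopropyl member. In each nitrone, N4 is bonded to the methylene carbon C7, to the oxygen O6 and to the group that varies. The whole step, drawn for the ethyl member, is `CC[N+:4](=[CH2:7])[O-:6].C[C:8](C)=[CH:5]OC(F)(F)F>>CC[N:4]1[CH2:7][C@@H:5](OC(F)(F)F)[C:8](C)(C)[O:6]1`. Two bonds form, C7-C5 and O6-C8, while C7-N4 and C5-C8 each drop to a single bond. The product `CC[N:4]1[CH2:7][C@@H:5](OC(F)(F)F)[C:8](C)(C)[O:6]1` has a five-membered ring, as does `C[C:8]1(C)[O:6][N:4](C2CC2)[CH2:7][C@@H:5]1OC(F)(F)F`. The varied group therefore stands on N4, an atom that forms no new bond, and next to C7 and O6, which do.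

The forecaster reasoned that the cyclopropyl group should push density onto nitrogen somewhat better than the ethyl group. It expected this stronger donation to weaken the orbital match with the alkene and to nudge the cyclopropyl member's barrier upward. The forecaster judged that the effect should be small because the group sat one atom removed from both forming bonds. The forecaster concluded that the ethyl member would have the marginally lower barrier but that the two barriers would count as the same, with a small gap.

Unless the sentence names something else, read every energy as electronic energy at ωB97M-V/def2-TZVP on geometries from B3LYP-D3(BJ)/def2-SVP in the gas phase and every barrier as measured from the separated molecules. On the ordering of the two members, the blind forecast that the two barriers would come out about the same does not hold: the barrier in electronic energy above the separated molecules at ωB97M-V/def2-TZVP//B3LYP-D3(BJ)/def2-SVP in the gas phase for the cyclopropyl member, 16.0 kcal/mol, is higher than that for the ethyl member, 14.2 kcal/mol. The blind forecast of 0.4 kcal/mol for the gap between the two barriers in electronic energy above the separated molecules at ωB97M-V/def2-TZVP//B3LYP-D3(BJ)/def2-SVP in the gas phase came out 1.4 kcal/mol too small. Set side by side, the barrier in electronic energy above the separated molecules at ωB97M-V/def2-TZVP//B3LYP-D3(BJ)/def2-SVP in the gas phase of the cyclopropyl member lies 1.8 kcal/mol above that of the ethyl member.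

The next question concerns the transition states themselves. The optimised transition state of the ethyl member is exo, with the reacting atoms in a ring of five atoms; that of the cyclopropyl member is exo, with a ring of five atoms. Each forming bond has one end on an atom bonded to N4: C7 in C7-C5, and O6 in O6-C8. How far has each of them come? Bond orders are Wiberg bond orders in the IAO basis, at B3LYP-D3(BJ)/def2-SVP. For the first member of the pair, at the transition state of the ethyl member, C7-C5 and O6-C8 are about equally far along. Across the pair, the two members are about the same in the mean share of their change in bond order that the two forming bonds have made, the share of its change in bond order that C7-C5 has made, the share of its change in bond order that O6-C8 has made and the synchronicity, all at the transition state. On the position along the path, the transition state is early in both members.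

The end of the path is the remaining point of comparison, and here the reaction energy in electronic energy between the separate, relaxed molecules of the two sides at ωB97M-V/def2-TZVP//B3LYP-D3(BJ)/def2-SVP in the gas phase for the cyclopropyl member, -36.5 kcal/mol, is lower than that for the ethyl member, -34.7 kcal/mol. For comparison with the barriers above, the barrier in electronic energy above the separated molecules at B3LYP-D3(BJ)/def2-SVP in the gas phase for the cyclopropyl member, 11.5 kcal/mol, is higher than that for the ethyl member, 9.2 kcal/mol.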